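Notes to self, structures first: `COc1cccc(/[CH:9]=[CH:6]\[CH2:5][O:4][C:3]#[N:1])c1>>COc1cccc([C@@H:9]([CH:6]=[CH2:5])[N:1]=[C:3]=[O:4])c1`. On the left, C9 carries the methoxyphenyl ring and is double-bonded to C6, C5 is a methylene next to C6, and O4 on C5 carries the cyano group, made up of C3 and N1.

As drawn, from left to right, this step is a [3,3]-sigmatropic rearrangement of an allylic cyanate or thiocyanate to an isocyanate or isothiocyanate.

As drawn, N1-C9 forms and O4-C5 breaks. C5-C6 rises to a double bond, C6-C9 drops to a single bond, C3-O4 rises to a double bond and N1-C3 drops to a double bond. At the transition state the reacting atoms form a ring of six atoms.

The forecaster reasoned that the isocyanate group should be much more stable than the cyanate group. It reasoned that the two cumulated double bonds should outweigh the triple bond plus the carbon-oxygen single bond. The forecaster expected a cost from the conjugation of the alkene with the ring, which would be lost in the product. That loss should trim the driving force but should not reverse it. For the barrier, the forecaster thought the aryl group at C9 would add some cost. It reasoned that the same electron-rich ring would also ease any partial positive charge building at C9 as the carbon-oxygen bond loosened. The forecaster judged that these two effects would partly cancel.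

Convention for everything below: unless the sentence names something else, read every energy as electronic energy at ωB97M-V/def2-TZVP on geometries from B3LYP-D3(BJ)/def2-SVP in the gas phase and every barrier as measured from the reactant at its lowest located minimum.

The calculation arrives at a barrier that comes to 21.2 kcal/mol in electronic energy above the reactant at its lowest located minimum at ωB97M-V/def2-TZVP//B3LYP-D3(BJ)/def2-SVP in the gas phase. The blind forecast of 22.0 kcal/mol for the barrier in electronic energy above the reactant at its lowest located minimum at ωB97M-V/def2-TZVP//B3LYP-D3(BJ)/def2-SVP in the gas phase proved 0.8 kcal/mol too high, which counts as a hit.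

With zero-point energy included, the step shows a barrier that comes to 19.6 kcal/mol in electronic energy with zero-point energy above the reactant at its lowest located minimum at ωB97M-V/def2-TZVP//B3LYP-D3(BJ)/def2-SVP in the gas phase.

The enthalpy of activation is the enthalpy of the transition state minus that of the reactant, so electronic energy plus zero-point energy plus the thermal energy of vibration, rotation and translation, plus the pressure-volume term.

Enthalpy gives a barrier that comes to 19.4 kcal/mol in enthalpy above the reactant at its lowest located minimum at ωB97M-V/def2-TZVP//B3LYP-D3(BJ)/def2-SVP in the gas phase. Free energy comes next, with a barrier that comes to 20.3 kcal/mol in free energy (harmonic, 1 atm) above the reactant at its lowest located minimum at ωB97M-V/def2-TZVP//B3LYP-D3(BJ)/def2-SVP in the gas phase. The low modes then bring a barrier that comes to 20.0 kcal/mol in free energy (low modes after Grimme, 1 atm) above the reactant at its lowest located minimum at ωB97M-V/def2-TZVP//B3LYP-D3(BJ)/def2-SVP in the gas phase. The standard state comes last, with a barrier that comes to 20.3 kcal/mol in free energy (harmonic, 1 M) above the reactant at its lowest located minimum at ωB97M-V/def2-TZVP//B3LYP-D3(BJ)/def2-SVP in the gas phase and a barrier that comes to 20.0 kcal/mol in free energy (low modes after Grimme, 1 M) above the reactant at its lowest located minimum at ωB97M-V/def2-TZVP//B3LYP-D3(BJ)/def2-SVP in the gas phase.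

Now where the step leads. The calculation also reaches a -28.3 kcal/mol reaction energy in electronic energy between the minima at the two ends of the path at B3LYP-D3(BJ)/def2-SVP in the gas phase. The path closes with a -25.7 kcal/mol reaction energy in electronic energy between the minima at the two ends of the path at ωB97M-V/def2-TZVP//B3LYP-D3(BJ)/def2-SVP in the gas phase. The step has a -24.2 kcal/mol reaction energy in electronic energy between the reactant and the product, each at its lowest located minimum at ωB97M-V/def2-TZVP//B3LYP-D3(BJ)/def2-SVP in the gas phase. The blind forecast of -25.0 kcal/mol for the reaction energy in electronic energy between the reactant and the product, each at its lowest located minimum at ωB97M-V/def2-TZVP//B3LYP-D3(BJ)/def2-SVP in the gas phase proved 0.8 kcal/mol too low, which counts as a hit.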